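In `CC(C)C[C@H:3](C)[C:2](=O)[CH:5]=[N+:8]=[N-:6]>>CC(C)C[C@H:3](C)[CH:5]=[C:2]=O.[N:8]#[N:6]`, the carbonyl carbon C2 stands between two other carbons, C3 and C5. C3 is a saturated stereocentre bearing a hydrogen, a methyl group and an isobutyl group, the latter joined through its methylene carbon. C5 bears a hydrogen and the diazo unit, a chain of two nitrogens in which N8, bound to C5, carries the formal positive charge and the terminal N6 the formal negative charge. The reactant is a ketone with a branched alkyl chain on one side of its carbonyl group and this diazo-substituted carbon on the other. At C5, the bond C5-N8 breaks, and N8 and N6 leave as a separate molecule of dinitrogen, joined to each other by a triple bond. At C3, the bond C3-C2 breaks and a new bond C3-C5 forms, which moves C3 with its substituents from the carbonyl carbon onto its neighbour. The organic product is a ketene: C2-C5 rises to a double bond, C2 now bears its oxygen and C5, and C5 bears C3 and its hydrogen.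

For this reaction's class there is a card (the numbers of one class's reactions, counted together), made from 47 reactions that we computed ourselves; as drawn, each is a Wolff rearrangement; these reactions all start from a diazoketone whose carbonyl carbon is bound to a CH2 group or a saturated CH group. At ωB97M-V/def2-TZVP//B3LYP-D3(BJ)/def2-SVP in the gas phase, all energies are electronic; a barrier counts from the minimum at the reactant end of the path. Eight of ten barriers of the card lie between 32.7 kcal/mol and 37.0 kcal/mol; the median is 33.9 kcal/mol. The card checks itself: one member is left out and estimated by the median of the rest, and so each in turn; the mean miss is 1.4 kcal/mol, and for 81% of the members the estimate comes within two kcal/mol. Estimated from the other members alone, this reaction's barrier is 33.9 kcal/mol. For this reaction the calculation gives a barrier of 33.9 kcal/mol. Against the card's middle eight tenths this barrier lies inside the span. The estimate came out exactly right, to the tenth; the card's mean error is 1.4 kcal/mol. At the saddle point, C3-C5 measures 2.21 Å to 2.28 Å in eight of ten of the card's reactions, 2.24 Å by the card's estimate and 2.24 Å in the calculation; C3-C2 measures 1.59 Å to 1.66 Å in eight of ten of the card's reactions, 1.61 Å by the card's estimate and 1.61 Å in the calculation; C5-N8 measures 2.09 Å to 2.22 Å in eight of ten of the card's reactions, 2.16 Å by the card's estimate and 2.09 Å in the calculation.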